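`C[CH:3]=[N+:7]=[N-:4].C[C:9](C1CC1)=[CH2:6]`

A: How high is the barrier for this step, and how far does the number differ from one level of theory to the next?

B: Begin with the bonds: C3-C9 and N4-C6 have to be made in `C[CH:3]=[N+:7]=[N-:4].C[C:9](C1CC1)=[CH2:6]>>C[C@@H:3]1[N:7]=[N:4][CH2:6][C@@:9]1(C)C1CC1`. C3 carries a methyl group and a hydrogen and is bonded to N7. C9 carries a methyl group and a cyclopropyl group and is double-bonded to the methylene end, C6. No bond is drawn as breaking outright. C3-N7 drops to a single bond, and C9-C6 drops to a single bond. The product has a ring of five atoms: C3, N7, N4, C6 and C9.

The step drawn here, read from left to right, is a 1,3-dipolar cycloaddition of a diazo compound to an alkene.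

The saddle point and the minima on both sides were optimised at B3LYP-D3(BJ)/def2-SVP. Every other level here is a single point on those structures. What is open? How high is the barrier at each level, what is the reaction energy at each, and how far does each single point stand from the geometry's own level?

Here the level is B3LYP-D3(BJ)/def2-SVP in the gas phase, energies are told in electronic energy and a barrier is measured from the separated molecules, save where something else is named. For the structures as optimised, the calculation finds a 13.8 kcal/mol barrier in electronic energy above the separated molecules at B3LYP-D3(BJ)/def2-SVP in the gas phase. Now the single points. The opening one gives a 15.2 kcal/mol barrier in electronic energy above the separated molecules at M06-2X/6-31G(d)//B3LYP-D3(BJ)/def2-SVP in the gas phase. Next comes a 16.5 kcal/mol barrier in electronic energy above the separated molecules at M06-2X/6-311+G(d,p)//B3LYP-D3(BJ)/def2-SVP in the gas phase. The third yields a 17.1 kcal/mol barrier in electronic energy above the separated molecules at ωB97X-D/6-311+G(d,p)//B3LYP-D3(BJ)/def2-SVP in the gas phase. The fourth brings a 17.5 kcal/mol barrier in electronic energy above the separated molecules at ωB97M-V/def2-TZVP//B3LYP-D3(BJ)/def2-SVP in the gas phase.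

Now the other end of the path: what separates the two sides of the reaction? The optimised structures have a reaction energy of -31.8 kcal/mol in electronic energy between the separate, relaxed molecules of the two sides at B3LYP-D3(BJ)/def2-SVP in the gas phase. The single points, in the same order, start with a reaction energy of -41.8 kcal/mol in electronic energy between the separate, relaxed molecules of the two sides at M06-2X/6-31G(d)//B3LYP-D3(BJ)/def2-SVP in the gas phase. Next stands a reaction energy of -38.1 kcal/mol in electronic energy between the separate, relaxed molecules of the two sides at M06-2X/6-311+G(d,p)//B3LYP-D3(BJ)/def2-SVP in the gas phase. The third yields a reaction energy of -38.7 kcal/mol in electronic energy between the separate, relaxed molecules of the two sides at ωB97X-D/6-311+G(d,p)//B3LYP-D3(BJ)/def2-SVP in the gas phase. The fourth brings a reaction energy of -38.4 kcal/mol in electronic energy between the separate, relaxed molecules of the two sides at ωB97M-V/def2-TZVP//B3LYP-D3(BJ)/def2-SVP in the gas phase.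

That leaves your second question, how far each barrier stands from the one at the geometry's own level. Take the levels in the same order once more. Set against B3LYP-D3(BJ)/def2-SVP, M06-2X/6-31G(d)//B3LYP-D3(BJ)/def2-SVP raises the barrier, counted from the separated molecules, by 1.4 kcal/mol; both barriers are in electronic energy in the gas phase. Then, set against B3LYP-D3(BJ)/def2-SVP, M06-2X/6-311+G(d,p)//B3LYP-D3(BJ)/def2-SVP raises the barrier, counted from the separated molecules, by 2.7 kcal/mol; both barriers are in electronic energy in the gas phase. For the third single point, set against B3LYP-D3(BJ)/def2-SVP, ωB97X-D/6-311+G(d,p)//B3LYP-D3(BJ)/def2-SVP raises the barrier, counted from the separated molecules, by 3.3 kcal/mol; both barriers are in electronic energy in the gas phase. And for the fourth, set against B3LYP-D3(BJ)/def2-SVP, ωB97M-V/def2-TZVP//B3LYP-D3(BJ)/def2-SVP raises the barrier, counted from the separated molecules, by 3.7 kcal/mol; both barriers are in electronic energy in the gas phase.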